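Let us start with what is drawn on the board. The diene `[CH2:2]=[CH:5]/[CH:3]=[CH:1]/Br` carries a bromine on C1, and its other end, C2, is a plain methylene. The second molecule, `[CH2:9]=[CH:7]C(=O)OCC#N`, has the ester group on C7, with a cyanomethyl group on the ester oxygen, and C9 is its methylene end. Two bonds form, C2-C7 and C1-C9. That closes a six-membered carbocycle in `N#CCOC(=O)[C@@H:7]1[CH2:2][CH:5]=[CH:3][C@H:1](Br)[CH2:9]1`. Inside the diene, C5-C3 rises to a double bond, while C2-C5 drops to a single bond and C3-C1 drops to a single bond. The alkene C7-C9 drops to a single bond as well. The path we look at is the endo one, with the ester carbonyl group s-cis to the C7-C9 double bond.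

What would one say about the energies from the structures alone? The forecaster reasoned that the lone pairs of bromine and its inductive pull should largely cancel, so that the diene would be only slightly activated against the parent. It thought the ester a good acceptor, and it thought that the cyanomethyl group would add a touch to that. The forecaster concluded that the barrier should be that of a moderately activated pair. For the reaction energy, the forecaster argued that trading two pi bonds for two sigma bonds should release much energy, which it expected to be trimmed slightly by lost conjugation with bromine.

Now we need a convention: barriers are counted from the separated molecules; unless something else is named they are given in electronic energy, in the gas phase, at ωB97M-V/def2-TZVP//B3LYP-D3(BJ)/def2-SVP. For the climb to the saddle point we then have a barrier of 14.8 kcal/mol in electronic energy above the separated molecules at ωB97M-V/def2-TZVP//B3LYP-D3(BJ)/def2-SVP in the gas phase. On the height of that climb, the blind forecast of 17.5 kcal/mol for the barrier in electronic energy above the separated molecules at ωB97M-V/def2-TZVP//B3LYP-D3(BJ)/def2-SVP in the gas phase lies 2.7 kcal/mol over the calculated value. The blind forecast of -40.0 kcal/mol for the reaction energy in electronic energy between the separate, relaxed molecules of the two sides at ωB97M-V/def2-TZVP//B3LYP-D3(BJ)/def2-SVP in the gas phase lies 9.3 kcal/mol over the calculated value.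

Next we walk through the kinds of energy. With vibrations at their ground level included, going from electronic energy to electronic energy with zero-point energy at B3LYP-D3(BJ)/def2-SVP in the gas phase raises the barrier, counted from the separated molecules, by 2.0 kcal/mol. The enthalpy of activation is the enthalpy of the saddle point minus that of the starting molecules, with zero-point and thermal terms included. Here the calculation gives a barrier of 15.8 kcal/mol in enthalpy above the separated molecules at ωB97M-V/def2-TZVP//B3LYP-D3(BJ)/def2-SVP in the gas phase. The plain harmonic treatment leads to a barrier of 30.8 kcal/mol in free energy (harmonic, 1 atm) above the separated molecules at ωB97M-V/def2-TZVP//B3LYP-D3(BJ)/def2-SVP in the gas phase. With the low modes treated differently and the other standard state, we arrive at a barrier of 29.5 kcal/mol in free energy (low modes after Grimme, 1 M) above the separated molecules at ωB97M-V/def2-TZVP//B3LYP-D3(BJ)/def2-SVP in the gas phase.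

Then the level, on the same geometries: the barrier in electronic energy above the separated molecules in the gas phase, always with the saddle point and the minima on both sides as optimised at B3LYP-D3(BJ)/def2-SVP, comes to 8.0 kcal/mol at B3LYP-D3(BJ)/def2-SVP, 19.4 kcal/mol at B3LYP/6-31G(d), 6.4 kcal/mol at PBE0-D3(BJ)/def2-SVP and 14.8 kcal/mol at ωB97M-V/def2-TZVP. Against the geometry's own level, set against B3LYP-D3(BJ)/def2-SVP, B3LYP/6-31G(d)//B3LYP-D3(BJ)/def2-SVP raises the barrier, counted from the separated molecules, by 11.4 kcal/mol, both in electronic energy in the gas phase. For the other hybrid, set against B3LYP-D3(BJ)/def2-SVP, PBE0-D3(BJ)/def2-SVP//B3LYP-D3(BJ)/def2-SVP lowers the barrier, counted from the separated molecules, by 1.6 kcal/mol, both in electronic energy in the gas phase. The medium comes at the end of our list: going from the gas phase to the SMD (solvation model based on density) continuum model of acetonitrile at B3LYP-D3(BJ)/def2-SVP, in electronic energy, moves the barrier, counted from the separated molecules, by 0.2 kcal/mol, which counts as about the same. For the second solvent, going from the gas phase to the SMD (solvation model based on density) continuum model of toluene at B3LYP-D3(BJ)/def2-SVP, in electronic energy, moves the barrier, counted from the separated molecules, by 0.4 kcal/mol, which counts as about the same.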